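`COc1ccccc1[C:7]#[N+:3][C-:9](C)[CH:5]=[CH2:8]`

What sits where? C7 carries a benzene ring with a methoxy group on the neighbouring ring carbon, and N3 stands between C7 and C9. C9 carries a methyl group and a vinyl group, whose two carbons are C5 and the methylene end C8. The formal charges are plus on N3 and minus on C9. The step as drawn is `COc1ccccc1[C:7]#[N+:3][C-:9](C)[CH:5]=[CH2:8]>>COc1ccccc1[C:7]1=[N:3][C:9](C)=[CH:5][CH2:8]1`. The step drawn here, read from left to right, is a 1,5-electrocyclisation of a C-vinyl nitrile ylide. Which bonds have to change? C7-C8 is the new bond, joining the two ends of the chain, so a five-membered ring closes through C7, N3, C9, C5 and C8. C7-N3 is drawn triple on the left and double on the right. C5-C8 drops to a single bond, and C9-C5 rises to a double bond.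

What does the drawing leave open? How high is the barrier to this ring closure, and how far does its number depend on the level of theory? What separates reactant and product in energy? The saddle point and the minima on both sides were optimised at B3LYP-D3(BJ)/def2-SVP, and every other level here is a single point on those same structures. A number needs its setting: the setting, unless another is named: electronic energy, B3LYP-D3(BJ)/def2-SVP, the gas phase, with a barrier measured from the reactant at its lowest located minimum. Level after level on the same structures (the saddle point and the minima on both sides, from B3LYP-D3(BJ)/def2-SVP), the barrier in electronic energy above the reactant at its lowest located minimum in the gas phase reads 13.3 kcal/mol at B3LYP-D3(BJ)/def2-SVP, 13.6 kcal/mol at M06-2X/6-311+G(d,p), 13.9 kcal/mol at M06-2X/def2-TZVP, 12.5 kcal/mol at PBE0-D3(BJ)/def2-SVP, 11.8 kcal/mol at PBE0-D3(BJ)/def2-TZVP and 12.8 kcal/mol at ωB97X-D/def2-TZVP.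

Now the reactant and the product. The level of the geometry assigns the step a -43.4 kcal/mol reaction energy at B3LYP-D3(BJ)/def2-SVP in the gas phase, in electronic energy, between the reactant and the product, each at its lowest located minimum. One single point brings a -49.1 kcal/mol reaction energy at M06-2X/6-311+G(d,p)//B3LYP-D3(BJ)/def2-SVP in the gas phase, in electronic energy, between the reactant and the product, each at its lowest located minimum, and the next brings a -48.0 kcal/mol reaction energy at M06-2X/def2-TZVP//B3LYP-D3(BJ)/def2-SVP in the gas phase, in electronic energy, between the reactant and the product, each at its lowest located minimum. The following two bring a -50.0 kcal/mol reaction energy at PBE0-D3(BJ)/def2-SVP//B3LYP-D3(BJ)/def2-SVP in the gas phase, in electronic energy, between the reactant and the product, each at its lowest located minimum and a -48.9 kcal/mol reaction energy at PBE0-D3(BJ)/def2-TZVP//B3LYP-D3(BJ)/def2-SVP in the gas phase, in electronic energy, between the reactant and the product, each at its lowest located minimum. The remaining one brings a -49.2 kcal/mol reaction energy at ωB97X-D/def2-TZVP//B3LYP-D3(BJ)/def2-SVP in the gas phase, in electronic energy, between the reactant and the product, each at its lowest located minimum.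

Back to the barrier: how far does each single point stand from the level of the geometry? Take them in the same order. Going from B3LYP-D3(BJ)/def2-SVP to M06-2X/6-311+G(d,p)//B3LYP-D3(BJ)/def2-SVP, in electronic energy in the gas phase, moves the barrier, counted from the reactant at its lowest located minimum, by 0.3 kcal/mol: the two values count as about the same. Next, going from B3LYP-D3(BJ)/def2-SVP to M06-2X/def2-TZVP//B3LYP-D3(BJ)/def2-SVP, in electronic energy in the gas phase, moves the barrier, counted from the reactant at its lowest located minimum, by 0.6 kcal/mol: the two values count as about the same. The third case needs the same check: going from B3LYP-D3(BJ)/def2-SVP to PBE0-D3(BJ)/def2-SVP//B3LYP-D3(BJ)/def2-SVP, in electronic energy in the gas phase, moves the barrier, counted from the reactant at its lowest located minimum, by 0.8 kcal/mol: the two values count as about the same. For the fourth, going from B3LYP-D3(BJ)/def2-SVP to PBE0-D3(BJ)/def2-TZVP//B3LYP-D3(BJ)/def2-SVP, in electronic energy in the gas phase, lowers the barrier, counted from the reactant at its lowest located minimum, by 1.5 kcal/mol. And for the remaining single point, going from B3LYP-D3(BJ)/def2-SVP to ωB97X-D/def2-TZVP//B3LYP-D3(BJ)/def2-SVP, in electronic energy in the gas phase, moves the barrier, counted from the reactant at its lowest located minimum, by 0.5 kcal/mol: the two values count as about the same.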